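The exam question is how the step `CCOC(=O)[C:3]#[N+:9][O-:4].CO[C:6]#[CH:1]>>CCOC(=O)[c:3]1[n:9][o:4][cH:1][c:6]1OC` runs along its path from the reactant end to the product end, and how high its barrier is.

The ring of atoms in which the bonds change has five members: C3, N9 and O4 from one partner, C1 and C6 from the other. In one partner, `CCOC(=O)[C:3]#[N+:9][O-:4]`, C3 carries the ester group and is joined by a triple bond to N9; N9 bears a positive formal charge, and O4, bonded to N9, bears a negative one. In the other partner, `[CH:1]#[C:6]OC`, a triple bond joins C6 and C1; C6 carries the methoxy group and C1 carries a hydrogen. The drawn product, `CCOC(=O)[c:3]1[n:9][o:4][cH:1][c:6]1OC`, closes the ring: C3 is bonded to C6 and O4 is bonded to C1, while N9 stands between C3 and O4. The ester group remains on C3, the methoxy group remains on C6, and C1 keeps its hydrogen. N9 and O4 carry no formal charge in the product. Two bonds form: C3-C6 and O4-C1.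

The step drawn here, read from left to right, is a 1,3-dipolar cycloaddition of a nitrile oxide to an alkyne. As for the path, the path runs in one stage. Energies enter the answer from here on, and unless something else is named, an energy here is an electronic energy at B3LYP-D3(BJ)/def2-SVP in the gas phase, and a barrier is counted from the complex of the two partners. Bond orders enter as well, and the bond orders are of Wiberg's kind, in the IAO basis.

Where on the path does the transition state lie? The transition state lies at 23% of the stretch of the path in which the bonds change. How far have the two forming bonds come at the transition state? The two forming bonds have made 20% of their change in bond order at the transition state, on average: by that measure (under 40% early, over 60% late) it is early; where it lies on the way, in per cent of the stretch, is another measure. How high is the barrier? The climb comes out as a barrier in electronic energy above the complex of the two partners at B3LYP-D3(BJ)/def2-SVP in the gas phase that comes to 17.3 kcal/mol. Beside it stands a barrier in electronic energy above the complex of the two partners at ωB97M-V/def2-TZVP//B3LYP-D3(BJ)/def2-SVP in the gas phase that comes to 20.0 kcal/mol.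

What separates C3 from C6, and O4 from C1, at the next point of the path? At 24% of the stretch of the path in which the bonds change the electronic energy at B3LYP-D3(BJ)/def2-SVP in the gas phase is 17.2 kcal/mol above the complex of the two partners, with C3-C6 at 2.20 Å (bond order 0.28), O4-C1 at 2.37 Å (0.21). And what do the same pairs of atoms show at a point beyond the transition state? At 74% of the stretch of the path in which the bonds change the electronic energy at B3LYP-D3(BJ)/def2-SVP in the gas phase is 31.0 kcal/mol below the complex of the two partners, with C3-C6 at 1.60 Å (bond order 0.99), O4-C1 at 1.83 Å (0.80). The point at 74% of that stretch is not the path's end: its energy stands 47.7 kcal/mol above the minimum at the product end of the path. The path has a -78.7 kcal/mol reaction energy in electronic energy between the minima at the two ends of the path at B3LYP-D3(BJ)/def2-SVP in the gas phase.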